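The bonds to make and break can be read off `CC[C:3](=O)[O:8]/[C:4](C)=[N:1]/C(F)(F)F>>CC[C:3](=O)[N:1](C(F)(F)F)[C:4](C)=[O:8]`: N1-C3 forms and O8-C3 breaks. C3 carries the ethyl group and its carbonyl oxygen; it starts out on O8 and ends up on N1. C4, with its methyl group, then changes partners in its double bond: C4-O8 rises to a double bond and C4-N1 drops to a single bond. N1 keeps its trifluoromethyl group throughout, and in the product it holds three carbons.

As drawn, from left to right, this step is a Mumm rearrangement.

A chemist weighing this step has two plain questions: how high does the barrier stand, and how much energy comes back in the product? A third question sits beside those: how much do the two numbers depend on the level they are read at? The saddle point and the minima on both sides were optimised at B3LYP-D3(BJ)/def2-SVP in gas phase, and each other level here is a single point on those structures.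

Unless something else is named, an energy here is an electronic energy at B3LYP-D3(BJ)/def2-SVP in the gas phase and a barrier is counted from the reactant at its lowest located minimum. Start with the level that produced the structures. Moving C3 across costs a 16.4 kcal/mol barrier in electronic energy above the reactant at its lowest located minimum at B3LYP-D3(BJ)/def2-SVP in the gas phase. The same step comes with a reaction energy that comes to -6.3 kcal/mol in electronic energy between the reactant and the product, each at its lowest located minimum at B3LYP-D3(BJ)/def2-SVP in the gas phase.

Next comes a second look at the same structures. The step now has a 17.5 kcal/mol barrier in electronic energy above the reactant at its lowest located minimum at B3LYP/def2-SVP//B3LYP-D3(BJ)/def2-SVP in the gas phase. Beside that stands a reaction energy that comes to -5.0 kcal/mol in electronic energy between the reactant and the product, each at its lowest located minimum at B3LYP/def2-SVP//B3LYP-D3(BJ)/def2-SVP in the gas phase. At B3LYP-D3(BJ)/def2-SVP, in electronic energy, the D3(BJ) dispersion term lowers the barrier, counted from the reactant at its lowest located minimum, by 1.1 kcal/mol.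

Now comes a third look at the same structures. The saddle point carries a 16.5 kcal/mol barrier in electronic energy above the reactant at its lowest located minimum at B3LYP-D3(BJ)/def2-TZVP//B3LYP-D3(BJ)/def2-SVP in the gas phase. For the whole step the calculation has a reaction energy that comes to -3.3 kcal/mol in electronic energy between the reactant and the product, each at its lowest located minimum at B3LYP-D3(BJ)/def2-TZVP//B3LYP-D3(BJ)/def2-SVP in the gas phase. Set against B3LYP-D3(BJ)/def2-SVP, B3LYP-D3(BJ)/def2-TZVP//B3LYP-D3(BJ)/def2-SVP moves the barrier, counted from the reactant at its lowest located minimum, by 0.1 kcal/mol: the two values count as about the same; both barriers are in electronic energy in the gas phase.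

Then come other functionals, one at a time, on the same structures. The first of them shows a 17.2 kcal/mol barrier in electronic energy above the reactant at its lowest located minimum at PBE0-D3(BJ)/def2-TZVP//B3LYP-D3(BJ)/def2-SVP in the gas phase. With it goes a reaction energy that comes to -3.7 kcal/mol in electronic energy between the reactant and the product, each at its lowest located minimum at PBE0-D3(BJ)/def2-TZVP//B3LYP-D3(BJ)/def2-SVP in the gas phase. Set against B3LYP-D3(BJ)/def2-SVP, PBE0-D3(BJ)/def2-TZVP//B3LYP-D3(BJ)/def2-SVP moves the barrier, counted from the reactant at its lowest located minimum, by 0.8 kcal/mol: the two values count as about the same; both barriers are in electronic energy in the gas phase.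

The next one keeps that basis set and shows a 19.0 kcal/mol barrier in electronic energy above the reactant at its lowest located minimum at ωB97X-D/def2-TZVP//B3LYP-D3(BJ)/def2-SVP in the gas phase. The step also has a reaction energy that comes to -4.0 kcal/mol in electronic energy between the reactant and the product, each at its lowest located minimum at ωB97X-D/def2-TZVP//B3LYP-D3(BJ)/def2-SVP in the gas phase. Set against B3LYP-D3(BJ)/def2-SVP, ωB97X-D/def2-TZVP//B3LYP-D3(BJ)/def2-SVP raises the barrier, counted from the reactant at its lowest located minimum, by 2.6 kcal/mol; both barriers are in electronic energy in the gas phase.

The remaining level brings a basis set of its own as well as a functional of its own, and there the saddle point carries a 21.1 kcal/mol barrier in electronic energy above the reactant at its lowest located minimum at M06-2X/6-311+G(d,p)//B3LYP-D3(BJ)/def2-SVP in the gas phase. Its figure for the whole step is a reaction energy that comes to -4.4 kcal/mol in electronic energy between the reactant and the product, each at its lowest located minimum at M06-2X/6-311+G(d,p)//B3LYP-D3(BJ)/def2-SVP in the gas phase. Set against B3LYP-D3(BJ)/def2-SVP, M06-2X/6-311+G(d,p)//B3LYP-D3(BJ)/def2-SVP raises the barrier, counted from the reactant at its lowest located minimum, by 4.7 kcal/mol; both barriers are in electronic energy in the gas phase.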